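Bonds to make and break, reading `C[C:3]#[N+:4][C-:5](c1ccccc1F)[CH:7]=[C:2](C)[CH3:10]>>C/[CH:3]=[N:4]/[C:5](c1ccccc1F)=[CH:7]\[C:2](C)=[CH2:10]`: H10-C3 forms and H10-C10 breaks. The step drawn here, read from left to right, is a [1,6] shift of hydrogen from a methyl group, cis to the dipole on the far carbon of the vinyl group, to the nitrile carbon of a C-vinyl nitrile ylide, giving a 2-azatriene.

Left side, atom by atom. C10 is a methyl carbon on C2, and C2 holds a second methyl group. C2 is double-bonded to C7, which bears one hydrogen and is joined to C5. C5 carries the fluorinated benzene ring and the formal minus charge, and its neighbour N4 has the formal plus charge. C3, triply bonded to N4, has a methyl group of its own. Counting along the chain C10, C2, C7, C5, N4, C3 gives six atoms, so H10 leaves one end of it and lands on the other.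

Right side: the formal charges are gone. C10-C2 rises to a double bond, C7-C5 rises to a double bond, and C2-C7 drops to a single bond. C3 now carries the former H10 and is double-bonded to N4.

Note for later: the saddle point and the minima on both sides were optimised at B3LYP-D3(BJ)/def2-SVP in the gas phase, and every other level here is a single point on those geometries. How high is the saddle point above the reactant? What does the barrier come to at the other levels? And where does the product end up at each?

Unless the sentence names something else, read every energy as electronic energy at B3LYP-D3(BJ)/def2-SVP in the gas phase and every barrier as measured from the reactant at its lowest located minimum. In the calculation, moving H10 from C10 to C3 takes a barrier that comes to 11.5 kcal/mol in electronic energy above the reactant at its lowest located minimum at B3LYP-D3(BJ)/def2-SVP in the gas phase. Swapping the basis set and leaving the rest as it was, the step has a barrier that comes to 13.0 kcal/mol in electronic energy above the reactant at its lowest located minimum at B3LYP-D3(BJ)/def2-TZVP//B3LYP-D3(BJ)/def2-SVP in the gas phase. Back on the basis set of the optimisation, with the other functional, the step has a barrier that comes to 9.9 kcal/mol in electronic energy above the reactant at its lowest located minimum at PBE0-D3(BJ)/def2-SVP//B3LYP-D3(BJ)/def2-SVP in the gas phase.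

Now the product. Between the two ends of the step, the calculation has a reaction energy of -20.1 kcal/mol in electronic energy between the reactant and the product, each at its lowest located minimum at B3LYP-D3(BJ)/def2-SVP in the gas phase. The basis-set swap gives a reaction energy of -21.2 kcal/mol in electronic energy between the reactant and the product, each at its lowest located minimum at B3LYP-D3(BJ)/def2-TZVP//B3LYP-D3(BJ)/def2-SVP in the gas phase. The other functional gives a reaction energy of -19.9 kcal/mol in electronic energy between the reactant and the product, each at its lowest located minimum at PBE0-D3(BJ)/def2-SVP//B3LYP-D3(BJ)/def2-SVP in the gas phase.

Back to the barrier, level against the level of the optimisation, in the same order. For the basis set, going from B3LYP-D3(BJ)/def2-SVP to B3LYP-D3(BJ)/def2-TZVP//B3LYP-D3(BJ)/def2-SVP, in electronic energy in the gas phase, raises the barrier, counted from the reactant at its lowest located minimum, by 1.5 kcal/mol. For the other functional, going from B3LYP-D3(BJ)/def2-SVP to PBE0-D3(BJ)/def2-SVP//B3LYP-D3(BJ)/def2-SVP, in electronic energy in the gas phase, lowers the barrier, counted from the reactant at its lowest located minimum, by 1.6 kcal/mol.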